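In `C#C[C@H:2](CO)[C:3]#[N:1]>>C#C[C@H:2](CO)[N+:1]#[C-:3]`, the reacting carbon C2 bears one hydrogen, an ethynyl group, a hydroxymethyl group and a cyano group, whose carbon is C3 and whose nitrogen is N1. Four different groups on C2 make it a stereocentre. Sorted by what happens to the bonds, this step stands with steps that start from one molecule, from two public data sets, recomputed alike, in which likewise a carbon-nitrogen bond forms and a carbon-carbon bond breaks. The sorting looks at the changing bonds and at which of them share an atom, at nothing beyond in the molecule; the members hold up to 10 non-hydrogen atoms.

Which atoms take part in the change? There are three: C2, C3 and N1. In the reactant, a nitrile with no formal charges, C3 stands between C2 and N1. It is joined to C2 by a single bond and to N1 by a triple bond, and N1 has no other neighbour.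

What lies next to C2? On one side, the ethynyl group ends in a terminal alkyne carbon that bears a hydrogen. On the other, the hydroxymethyl group is a methylene carbon that bears the hydroxyl oxygen.

What is lost and what is new? The C2-C3 bond breaks and the C2-N1 bond forms, in the same step. The product is an isocyanide: N1 now stands between C2 and C3 and bears a formal positive charge, and C3, bound to N1 alone, bears a formal negative charge.

The geometries come from B3LYP-D3(BJ)/def2-SVP; the barriers, electronic energies in the gas phase, count from the minimum at the reactant end of the path. -0.3 kcal/mol: by so much this step's barrier moves from B3LYP/def2-SVP, 62.2 kcal/mol, to B3LYP-D3(BJ)/def2-SVP, 61.9 kcal/mol. For that change the class's median is -0.3 kcal/mol over 297 steps computed alike; eight of ten lie between -1.0 kcal/mol and +0.4 kcal/mol; this step lies inside that span. In the median the class hardly moves, by -0.3 kcal/mol: what matters is the allowance; the barrier at B3LYP-D3(BJ)/def2-SVP of a next step computed alike is estimated by its barrier at B3LYP/def2-SVP with the class's median added, give or take 0.7 kcal/mol: the sum lay that near in eight of ten or more of the steps counted. This step itself: 62.2 kcal/mol at B3LYP/def2-SVP against 61.9 kcal/mol at B3LYP-D3(BJ)/def2-SVP, 0.3 kcal/mol apart; with the median added 61.9 kcal/mol, 0.0 kcal/mol apart: within the allowance. This step is one of the 297 steps counted.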